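The reacting ring in `C[n:7]1[n:6][n:8][c:1](-c2ccc(-c3ccncc3)o2)[n:5]1>>C[N-:7][N+:5]#[C:1]c1ccc(-c2ccncc2)o1.[N:6]#[N:8]` carries two groups: a methyl group on N7 and a furan ring on C1. That ring is a tetrazole, five atoms in all, with C1 as its one carbon and N5, N6, N7 and N8 as its four nitrogens. Going round it, N7 is joined to N6, N6 to N8, N8 to C1, C1 to N5, and N5 back to N7. N5, N6 and N8 carry no group. The furan ring is joined to C1 through a carbon next to its oxygen; the carbon on the other side of that oxygen bears a pyridine ring, linked through the ring carbon opposite the pyridine nitrogen. In the reaction the tetrazole opens at two places: C1-N8 breaks and N7-N6 breaks. N6 and N8 leave as dinitrogen, two atoms with a triple bond between them. What stays behind is an open chain: C1 is drawn with a triple bond to N5, N5 bears a positive formal charge, and N7 bears a negative formal charge.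

We have computed 48 reactions of this reaction's class ourselves and counted them into a card (a summary in numbers, counted over reactions of one class); as drawn, each of them is a loss of dinitrogen from a 2-substituted tetrazole to a nitrile imine; without exception they start from a 2-methyltetrazole whose position 5 bears a furan-2-yl ring with a group at its own position 5. The setting: electronic energy, ωB97M-V/def2-TZVP//B3LYP-D3(BJ)/def2-SVP, the gas phase; a barrier is measured from the minimum at the reactant end of the path. The card's median barrier is 51.4 kcal/mol, and eight of ten of its barriers lie between 50.6 kcal/mol and 52.1 kcal/mol. With each member left out in turn, the median of the others misses its barrier by 0.5 kcal/mol on the mean and comes within two kcal/mol for 100% of them. For this reaction, left out of the count, the card says 51.4 kcal/mol. This reaction's barrier from the calculation itself is 51.9 kcal/mol. Among the card's barriers this one lies inside the span that holds eight of ten. The estimate stands 0.5 kcal/mol too low, which is about as large as the 0.5 kcal/mol that the card errs by on the mean. At the saddle point, for C1-N8 the card's middle eight tenths run from 1.80 Å to 1.81 Å, the card's estimate is 1.81 Å, the calculated length 1.81 Å; for N7-N6 the card's middle eight tenths run from 2.07 Å to 2.13 Å, the card's estimate is 2.10 Å, the calculated length 2.12 Å.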